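The groups around the reacting atoms can be read straight off the drawing, `C[C:6](=O)[CH2:9]/[C:1](N)=[CH:2]\O>>C[C:6](=O)[CH:2](O)[C:1](N)=[CH2:9]`. On the left, the acetyl carbon C6 carries a methyl group and sits on the methylene carbon C9. C9 is joined to C1, which carries the amino group and a double bond to C2, and C2 carries the hydroxyl group. On the right, C6 sits on C2, which keeps its hydroxyl group, and C1 keeps its amino group and has a double bond to the methylene end C9. So C6-C2 forms and C9-C6 breaks, while C9-C1 rises to a double bond and C1-C2 drops to a single bond. At the transition state the reacting atoms form a ring of four atoms.

The forecaster reasoned that C2 would be the nucleophilic end of the double bond, with the amino group on C1 pushing, and it mistakenly counted the hydroxyl group as helping, though that group sits on C2 and pushes toward C1. The carbonyl carbon C6 should then take the attack from C2, and C6-C2 should build while C9-C6 stays largely intact. The forecaster thought that C9-C6 would lengthen and let go only in a second phase. The forecaster pictured a single transition state roughly midway between the two ends, and it expected a distinct stage of bond making and then a distinct stage of bond breaking. The forecaster expected a costly shift with no acid or base to relay protons, and it thought the lone pairs on nitrogen and oxygen would lower that cost only in part.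

Barriers are counted from the minimum at the reactant end of the path; unless something else is named they are given in electronic energy, in the gas phase, at B3LYP-D3(BJ)/def2-SVP. The bond orders are of Wiberg's kind, in the IAO basis.

The atoms to watch are C2, C6 and C9: at 49% of the stretch of the path in which the bonds change the electronic energy at B3LYP-D3(BJ)/def2-SVP in the gas phase is 44.9 kcal/mol above the minimum at the reactant end of the path, with C6-C2 at 1.87 Å (bond order 0.53), C9-C6 at 1.74 Å (0.73).

Where does the transition state lie? The transition state comes at 55% of the stretch of the path in which the bonds change. On its position along the path, the blind forecast that the transition state would be central holds: judged by how far the bond changes have come, the transition state is central.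

The calculation gives the step a 46.2 kcal/mol barrier in electronic energy above the minimum at the reactant end of the path at B3LYP-D3(BJ)/def2-SVP in the gas phase. Beside it stands a 46.9 kcal/mol barrier in electronic energy above the minimum at the reactant end of the path at ωB97M-V/def2-TZVP//B3LYP-D3(BJ)/def2-SVP in the gas phase. Now the height of the climb: the blind forecast of 36.0 kcal/mol for the barrier in electronic energy above the minimum at the reactant end of the path at B3LYP-D3(BJ)/def2-SVP in the gas phase came out 10.2 kcal/mol too low.

Do the two bonds change together or one after the other? C6-C2 is half changed at 46% of the stretch of the path in which the bonds change, and C9-C6 is half changed at 63% of that stretch. The blind forecast that C6-C2 would change before C9-C6 along the path holds: along the path C6-C2 changes before C9-C6. On the shape of the path, the forecast that the path would run in two stages does not hold: along the path the bonds change in one stage.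

Back to C9 and C6: at 73% of the stretch of the path in which the bonds change the electronic energy at B3LYP-D3(BJ)/def2-SVP in the gas phase is 37.2 kcal/mol above the minimum at the reactant end of the path, with C6-C2 at 1.65 Å (bond order 0.82), C9-C6 at 2.03 Å (0.34). The point at 73% of that stretch is not the path's end: its energy stands 37.8 kcal/mol above the minimum at the product end of the path. Overall the calculation finds a reaction energy of -0.6 kcal/mol in electronic energy between the minima at the two ends of the path at B3LYP-D3(BJ)/def2-SVP in the gas phase.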